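Start with the five-membered ring of `C[c:9]1[n:8][nH][c:2](=O)[n:7]1C`. C2 is the carbonyl carbon, bonded to the ring nitrogen that carries a hydrogen and to N7, which carries a methyl group. C9 carries the other methyl group and sits between N7 and N8. N8 in turn is bonded to the nitrogen with the hydrogen.

In the product `C/[C:9]([N:8]1N[C:2]1=O)=[N:7]\C` the carbonyl carbon has changed partners. The N7-C2 bond breaks and the C2-N8 bond forms. This leaves a three-membered ring made of C2, N8 and the nitrogen with the hydrogen, with the carbonyl oxygen still on C2. C9 now hangs outside that ring, N7-C9 rises to a double bond, and C9-N8 drops to a single bond. At the saddle point the reacting atoms C2, N7, C9 and N8 form a ring of four atoms.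

A five-membered ring goes in and a three-membered one comes out. How high is the climb, and how much does that height depend on the level chosen? One point of bookkeeping comes ahead of any energy: the level is B3LYP-D3(BJ)/def2-SVP in the gas phase and the energies are given in electronic energy, unless something else is named; a barrier is counted from the minimum at the reactant end of the path. The saddle point and the minima on both sides were optimised at that level, and every other level is a single point on those geometries.

For the climb the calculation gives a 96.7 kcal/mol barrier in electronic energy above the minimum at the reactant end of the path at B3LYP-D3(BJ)/def2-SVP in the gas phase. Where does the product end lie? The calculation gives a reaction energy in electronic energy between the minima at the two ends of the path at B3LYP-D3(BJ)/def2-SVP in the gas phase that comes to 72.5 kcal/mol.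

What happens when the dispersion term is left out of the level's name? The calculation then gives a 95.9 kcal/mol barrier in electronic energy above the minimum at the reactant end of the path at B3LYP/def2-SVP//B3LYP-D3(BJ)/def2-SVP in the gas phase. As for the shift, going from B3LYP-D3(BJ)/def2-SVP to B3LYP/def2-SVP//B3LYP-D3(BJ)/def2-SVP, in electronic energy in the gas phase, moves the barrier, counted from the minimum at the reactant end of the path, by 0.7 kcal/mol, which counts as about the same. For the two ends of the path the calculation gives a reaction energy in electronic energy between the minima at the two ends of the path at B3LYP/def2-SVP//B3LYP-D3(BJ)/def2-SVP in the gas phase that comes to 71.5 kcal/mol.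

Then comes the third level. Here the calculation gives a 92.9 kcal/mol barrier in electronic energy above the minimum at the reactant end of the path at ωB97M-V/def2-TZVP//B3LYP-D3(BJ)/def2-SVP in the gas phase. The same level yields a reaction energy in electronic energy between the minima at the two ends of the path at ωB97M-V/def2-TZVP//B3LYP-D3(BJ)/def2-SVP in the gas phase that comes to 69.1 kcal/mol. Against the geometry's own level, going from B3LYP-D3(BJ)/def2-SVP to ωB97M-V/def2-TZVP//B3LYP-D3(BJ)/def2-SVP, in electronic energy in the gas phase, lowers the barrier, counted from the minimum at the reactant end of the path, by 3.7 kcal/mol.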